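Read the groups off the drawing: `C1CC1[C:2]([O:3][CH2:9][CH:7]=[CH2:8])=[S:5]>>C1CC1[C:2](=[O:3])[S:5][CH2:8][CH:7]=[CH2:9]`. What sits on C2? A cyclopropyl ring, with a double bond to S5 and a single bond to O3.

As drawn, from left to right, this step is a [3,3] rearrangement of an O-allylic thiono compound to the S-allylic thiolo compound, drawn as one step.

What do you have on the left? A molecule in which O3 carries an allyl chain: C9 is the methylene joined to O3, C7 is the middle carbon with its one hydrogen, and C8 is the methylene end of the double bond to C7. And on the right? A molecule in which the allyl chain sits on S5 through C8, and C9 is now the methylene end. Which bonds are new, and which are gone? S5-C8 forms and O3-C9 breaks. You can also see that C2-O3 rises to a double bond and S5-C2 drops to a single bond. In the chain, C9-C7 rises to a double bond and C7-C8 drops to a single bond.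

Electronic energies in the gas phase are used throughout; the geometries come from B3LYP-D3(BJ)/def2-SVP and stay the same at both levels; each reaction energy is taken between the reactant and the product, each at its lowest located minimum.

This step's reaction energy reads -11.7 kcal/mol at B3LYP-D3(BJ)/def2-SVP and -13.1 kcal/mol at ωB97M-V/def2-TZVP: a shift of -1.4 kcal/mol.

Over 344 counted steps of this class, the shift has its median at -1.3 kcal/mol; -1.9 kcal/mol to -0.8 kcal/mol holds eight of ten; among those counted, this step lies inside that span.

For a further step in this class, the reaction energy at ωB97M-V/def2-TZVP is estimated as the one at B3LYP-D3(BJ)/def2-SVP less 1.3 kcal/mol, allowing 0.6 kcal/mol (how far that span reaches from its median); the margin tells how well the one level can stand in for the other in this class, not how accurate either is.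

Applied to this step, the rule turns -11.7 kcal/mol into -13.0 kcal/mol (less 1.3 kcal/mol); the calculation at ωB97M-V/def2-TZVP has -13.1 kcal/mol; the two values lie 0.1 kcal/mol apart, inside the margin.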